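In `COc1ccc([C@H:9]([CH2:3][CH:6]=[CH2:4])[CH:5]=[CH2:1])cc1>>COc1ccc(/[CH:9]=[CH:5]\[CH2:1][CH2:4][CH:6]=[CH2:3])cc1`, C9 carries one hydrogen and three carbon groups: a benzene ring with a methoxy group at the opposite ring position, the vinyl unit of C5 and C1, and the allyl unit of C3, C6 and C4. C9 therefore stands directly on one alkene through C5, and one methylene, C3, separates it from the other alkene. Both alkenes end in a methylene carbon, C1 and C4, and the six carbons run as a chain from C1 through C5, C9, C3 and C6 to C4. Comparing the two drawings, C4-C1 forms and C3-C9 breaks. C6-C3 rises to a double bond, and C4-C6 drops to a single bond. C9-C5 rises to a double bond, and C5-C1 drops to a single bond. In the product, the benzene ring stands on the alkene carbon C9, C1 and C4 are two linked methylene groups, and C3 is the terminal methylene carbon. The step drawn here, read from left to right, is a Cope rearrangement.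

The saddle point and the minima on both sides were optimised at B3LYP-D3(BJ)/def2-SVP in the gas phase. At the saddle point, the reacting atoms form a ring of six atoms with a chair shape. Every other level here is a single point on those geometries. How high is the barrier of this step, where does the product lie relative to the reactant, and by how much does each number differ from level to level? Energies are given in electronic energy at B3LYP-D3(BJ)/def2-SVP in the gas phase and a barrier is counted from the reactant at its lowest located minimum, unless something else is named. The climb to the saddle point comes out as a barrier of 31.7 kcal/mol at B3LYP-D3(BJ)/def2-SVP in the gas phase, in electronic energy, above the reactant at its lowest located minimum. The overall step has a reaction energy of -4.6 kcal/mol at B3LYP-D3(BJ)/def2-SVP in the gas phase, in electronic energy, between the reactant and the product, each at its lowest located minimum.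

The basis set changes next, with the same functional kept. On the same geometries, the step has a barrier of 31.9 kcal/mol at B3LYP-D3(BJ)/def2-TZVP//B3LYP-D3(BJ)/def2-SVP in the gas phase, in electronic energy, above the reactant at its lowest located minimum. For the overall step, the calculation has a reaction energy of -3.7 kcal/mol at B3LYP-D3(BJ)/def2-TZVP//B3LYP-D3(BJ)/def2-SVP in the gas phase, in electronic energy, between the reactant and the product, each at its lowest located minimum. Set against B3LYP-D3(BJ)/def2-SVP, B3LYP-D3(BJ)/def2-TZVP//B3LYP-D3(BJ)/def2-SVP moves the barrier, counted from the reactant at its lowest located minimum, by 0.2 kcal/mol: the two values count as about the same; both barriers are in electronic energy in the gas phase.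

A different functional with a different basis set comes next. On those geometries, the step now shows a barrier of 39.5 kcal/mol at ωB97X-D/6-311+G(d,p)//B3LYP-D3(BJ)/def2-SVP in the gas phase, in electronic energy, above the reactant at its lowest located minimum. The overall step then has a reaction energy of -2.8 kcal/mol at ωB97X-D/6-311+G(d,p)//B3LYP-D3(BJ)/def2-SVP in the gas phase, in electronic energy, between the reactant and the product, each at its lowest located minimum. Set against B3LYP-D3(BJ)/def2-SVP, ωB97X-D/6-311+G(d,p)//B3LYP-D3(BJ)/def2-SVP raises the barrier, counted from the reactant at its lowest located minimum, by 7.8 kcal/mol; both barriers are in electronic energy in the gas phase.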